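Question: which bonds change in the step `C[C@@:6]1([CH:3]=O)[CH:2]=[CH:8][CH:5]=[C:4]1Oc1ccccc1>>C[C:6]1=[CH:2][CH:8]=[CH:5][C@:4]1(Oc1ccccc1)[CH:3]=O`, and where does its barrier stand among the steps of its class? In the reactant, C6 is a saturated ring carbon that bears a methyl group and a formyl group, whose carbon is C3. Its neighbour in the ring, C4, is a doubly bonded ring carbon that bears a phenoxy group and no hydrogen. The ring has five carbons, in the order C6, C2, C8, C5, C4, and closes back on C6 through a single bond. C8-C2 and C4-C5 are its two double bonds as drawn, and C5-C8 is the single bond between them. C2, C8 and C5 each bear one hydrogen. C6 is a stereocentre of the reactant as drawn. As drawn, from left to right, this step is a [1,5]-sigmatropic shift of an acyl group around a cyclopentadiene ring. The group that shifts is the formyl group, and C3 is its point of attachment. C3-C6 breaks and C3-C4 forms, so one bond is lost and one is new, and the two carbons involved are ring neighbours. C3 keeps its oxygen and its hydrogen. Within the ring, C4-C5 drops to a single bond and C8-C2 drops to a single bond. C6-C2 rises to a double bond and C5-C8 rises to a double bond. In the product, C4 is the saturated ring carbon and the stereocentre, bearing the phenoxy group and the formyl group on one atom, while C6 is a doubly bonded ring carbon with the methyl group as its substituent. The methyl group and the phenyl ring undergo no change of bonds. Geometries from B3LYP-D3(BJ)/def2-SVP; on them electronic energies in the gas phase, barriers from the reactant at its lowest located minimum. At B3LYP/def2-SVP this step's barrier is 24.3 kcal/mol, at B3LYP-D3(BJ)/def2-SVP 23.8 kcal/mol: a move by -0.5 kcal/mol. For that change the class's median is +0.4 kcal/mol over 136 steps computed alike; eight of ten lie between -0.3 kcal/mol and +1.2 kcal/mol; this step lies under the lower end of that span. Between B3LYP/def2-SVP and B3LYP-D3(BJ)/def2-SVP the class's median move is small, +0.4 kcal/mol: on a next step of this class computed alike it is the allowance that counts: 0.8 kcal/mol around the barrier at B3LYP/def2-SVP with the median added, as in eight of ten or more of these steps. For this step the sum is 24.7 kcal/mol and the barrier at B3LYP-D3(BJ)/def2-SVP 23.8 kcal/mol: 0.9 kcal/mol apart, outside the allowance; with nothing added the two barriers lie 0.5 kcal/mol apart; this step is one of the 136 steps counted.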